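The reactant end of the path holds one open-chain molecule, `FC(F)[C:3]#[N+:2][CH-:6][C:4](C(F)(F)F)=[CH2:9]`. Read along its backbone, the atoms are C3, N2, C6, C4 and C9. C3 carries the difluoromethyl group and is tied by a triple bond to N2, which bears the formal positive charge. N2 is bonded to C6, a carbon with one hydrogen and the formal negative charge. C6 is bonded to C4, which carries the trifluoromethyl group and a double bond to C9, a methylene end. C3 and C9 thus stand at the two ends of the chain.

The step as drawn is `FC(F)[C:3]#[N+:2][CH-:6][C:4](C(F)(F)F)=[CH2:9]>>FC(F)[C:3]1=[N:2][CH:6]=[C:4](C(F)(F)F)[CH2:9]1`. The step drawn here, read from left to right, is a 1,5-electrocyclisation of a C-vinyl nitrile ylide. By bond order is meant the Wiberg bond order in the IAO basis.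

The product side, `FC(F)[C:3]1=[N:2][CH:6]=[C:4](C(F)(F)F)[CH2:9]1`, has a ring of five atoms and no formal charges. C3-C9 is the one bond that forms, and it joins the two ends of the chain. In the drawing, C6-C4 rises to a double bond and C4-C9 drops to a single bond. On the product side, C3 is double-bonded to N2, and C9 stands as a ring methylene between C3 and C4. The drawing leaves open where on the path the transition state lies, how high it stands, and how far the forming bond has come when the path reaches it.

Here the level is B3LYP-D3(BJ)/def2-SVP in the gas phase, energies are told in electronic energy and a barrier is measured from the minimum at the reactant end of the path, save where something else is named. The path runs in one stage. The distance to read along the way is the one between C3 and C9, the two atoms of the forming bond. The point at 24% of the stretch of the path in which the bonds change has an electronic energy at B3LYP-D3(BJ)/def2-SVP in the gas phase of 12.2 kcal/mol above the minimum at the reactant end of the path, with 2.54 Å for C3-C9 (bond order 0.23).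

Where does the transition state lie? The transition state comes at 33% of the stretch of the path in which the bonds change. How high does it stand? The calculation finds a barrier of 12.6 kcal/mol in electronic energy above the minimum at the reactant end of the path at B3LYP-D3(BJ)/def2-SVP in the gas phase. Next to it stands a barrier of 11.2 kcal/mol in electronic energy above the minimum at the reactant end of the path at ωB97M-V/def2-TZVP//B3LYP-D3(BJ)/def2-SVP in the gas phase. How far has C3-C9 come in bond order at that place? At the transition state the forming bond stands at 25% of its change in bond order; under 40% counts as early and over 60% as late, so it is early; the per cent of the stretch measures something else, the place on the way.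

The bond to read once more is C3-C9. The point at 99% of the stretch of the path in which the bonds change has an electronic energy at B3LYP-D3(BJ)/def2-SVP in the gas phase of 29.0 kcal/mol below the minimum at the reactant end of the path, with 1.64 Å for C3-C9 (bond order 0.96). The path goes on beyond the point at 99% of that stretch: the energy there is still 16.2 kcal/mol above the minimum at the product end of the path. The step as a whole has a reaction energy that comes to -45.2 kcal/mol in electronic energy between the minima at the two ends of the path at B3LYP-D3(BJ)/def2-SVP in the gas phase. With the geometries unchanged, a better level, ωB97M-V/def2-TZVP, gives this step a reaction energy of -52.8 kcal/mol.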